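`c1cncc([C:2](/[CH:6]=[CH:3]\[CH:9]=[CH2:4])=[CH2:1])c1>>c1cncc([C:2]2=[CH:6][CH:3]=[CH:9][CH2:4][CH2:1]2)c1`

`c1ccc(O[C:2](/[CH:6]=[CH:3]\[CH:9]=[CH2:4])=[CH2:1])cc1>>c1ccc(O[C:2]2=[CH:6][CH:3]=[CH:9][CH2:4][CH2:1]2)cc1`

The pair shown is made of two reactions of a single class: from left to right as drawn, a 6 pi electrocyclic ring closure each time.

The one change between the two structures is the group on C2: the 3-pyridyl member carries a pyridine ring there, bound to C2 through a ring carbon, and the phenoxy member carries an oxygen atom bound to C2, with a phenyl ring on that oxygen. Each left-hand side is an open chain of six carbons, in the order C1, C2, C6, C3, C9, C4, with double bonds at C2-C1, C3-C6 and C4-C9. Each right-hand side is a six-membered ring. The two ends of the chain are joined there: C4-C1 forms, a new bond that the left-hand side lacks. C6-C2 and C9-C3 rise to double bonds. C4-C9, C3-C6 and C2-C1 drop to single bonds. On the left-hand side the group stands on C2, an atom whose bonds change, next to the chain end C1. On the right-hand side it stands on the same atom, now a ring carbon next to C1, one end of the new bond. In the 3-pyridyl member the ring nitrogen lies two bonds from the carbon attached to C2.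

One definition serves both members: right-hand side less left-hand side, taken between the reactant and the product, each at its lowest located minimum; which member has the lower, that is the more negative, reaction energy is said only for differences above 1.0 kcal/mol; at neither level is a structure relaxed again: reactants and products stand as optimised at B3LYP-D3(BJ)/def2-SVP; the four reaction energies are electronic energies, computed for the gas phase.

The 3-pyridyl member has a reaction energy of -21.6 kcal/mol at M06-2X/def2-TZVP, the phenoxy member one of -20.2 kcal/mol; the two differ by 1.4 kcal/mol, with the 3-pyridyl member the lower.

The 3-pyridyl member's reaction energy at ωB97M-V/def2-TZVP amounts to -22.6 kcal/mol, the phenoxy member's to -21.7 kcal/mol, 0.9 kcal/mol from each other: no lower member is named.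

On paper, the phenoxy member's reaction forwards and the 3-pyridyl member's backwards add up to an exchange, whose energy is the phenoxy member's reaction energy less the 3-pyridyl member's.

The step from M06-2X/def2-TZVP to ωB97M-V/def2-TZVP changes the reaction energy of the 3-pyridyl member by -1.0 kcal/mol and that of the phenoxy member by -1.5 kcal/mol: the difference goes from +1.4 kcal/mol to +0.9 kcal/mol, a change of 0.5 kcal/mol.

From 88 reactions of this class 108 pairs were formed and counted: this change of level shifts a reaction energy by 1.6 kcal/mol and the difference within a pair by 0.3 kcal/mol, median sizes; in eight pairs out of ten the difference changes by at most 0.5 kcal/mol; a lower member can be named at M06-2X/def2-TZVP in 57 pairs: at ωB97M-V/def2-TZVP the same member is lower in 46, the other in none, and the call is too close in 11; this pair is part of that count.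

For one more pair from the class, the difference at ωB97M-V/def2-TZVP can be put equal to the one at M06-2X/def2-TZVP, a rule that is off by 0.5 kcal/mol or less eight times out of ten; the lower member stays the lower in 46 of 57 pairs that can be ranked; single reaction energies are shifted at least twice as much, 1.6 kcal/mol against 0.3 kcal/mol in the median; agreement between the two settings is counted; the accuracy of either level is a separate matter.

This pair: a change of 0.5 kcal/mol in the difference, within the 0.5 kcal/mol that covers eight pairs in ten; the 3-pyridyl member lies lower at M06-2X/def2-TZVP, while at ωB97M-V/def2-TZVP no lower member can be named.

How often such an estimate holds was counted on some computed cases of the class; for further cases it may hold less often.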